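`[CH:3]#[N+:7][CH2-:1].C[C:2]#[C:5]c1ccoc1>>C[C:2]1=[C:5](c2ccoc2)[CH:3]=[N:7][CH2:1]1`

`C[C:3]#[N+:7][CH2-:1].C[C:2]#[C:5]c1ccoc1>>C[C:3]1=[N:7][CH2:1][C:2](C)=[C:5]1c1ccoc1`

The two reactions drawn here belong to one class: read from left to right, each is a 1,3-dipolar cycloaddition of a nitrile ylide to an alkyne.

One change separates the two drawings: the hydrogen on C3 of the ylide in the hydrogen member is a methyl group in the methyl member. Note for later: the ylide is a three-atom chain. C3 is triple-bonded to the central N7, which carries the formal positive charge, and N7 is bonded to the methylene end C1, which carries the formal negative charge. The other molecule is the same alkyne in both members: C2 bears a methyl group, C5 bears a furan ring, and a triple bond joins C2 and C5. In both members two bonds form, C3-C5 and C1-C2, and none breaks. The C5-C2 triple bond stands as a double bond in the product. The changed group is attached directly to C3, an atom that gains a bond. Each product contains a new five-membered ring with one nitrogen in it. In that ring, N7 is double-bonded to C3 and singly bonded to the methylene C1, C1 is attached to C2, and C5 keeps the furan ring. C3 bears the hydrogen in one product and the methyl group in the other.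

All barriers here come from one level, B3LYP-D3(BJ)/def2-SVP, in the gas phase; both kinds of energy are asked on one set of geometries, optimised at B3LYP-D3(BJ)/def2-SVP, with the harmonic frequencies from there; both members' barriers are counted from the separated molecules; gaps of 1.0 kcal/mol or less are left uncalled; the free energies are for 298.15 K, each molecule taken as an ideal gas at 1 atm; at the saddle point the two molecules move as one: of two molecules' translation and rotation only one molecule's is left, and the free energy counts that loss where the electronic energy does not.

In electronic energy the calculation gives 10.2 kcal/mol for the hydrogen member and 7.9 kcal/mol for the methyl member: the two lie 2.3 kcal/mol apart, and the methyl member has the lower barrier.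

In free energy the barrier is 23.7 kcal/mol for the hydrogen member and 20.7 kcal/mol for the methyl member: the two lie 3.0 kcal/mol apart, and the methyl member has the lower barrier.

Between electronic energy and free energy the two barriers move by +13.5 kcal/mol (the hydrogen member) and +12.8 kcal/mol (the methyl member); the methyl member's barrier less the hydrogen member's makes a gap of -2.3 kcal/mol before the change and of -3.0 kcal/mol after, a move of 0.7 kcal/mol.

Over 136 counted pairs, made of 153 reactions of this class, barriers move by 12.6 kcal/mol in the median, gaps by 0.5 kcal/mol, each taken without its sign; in eight of ten pairs the gap moves by 1.1 kcal/mol at most; of the 99 pairs whose gap is called in electronic energy, the order is kept in free energy by 86, turned round by 1 and too close to call for 12; the count holds this pair too.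

With a further pair of the class in view, the gap in electronic energy stands for the gap in free energy, give or take 1.1 kcal/mol in eight cases of ten; against a gap's 0.5 kcal/mol, a barrier's own median move is 12.6 kcal/mol: twice as much or more; the 1.1 kcal/mol comes from the spread of the gaps' moves and holds nothing of the error of the harmonic treatment.

This pair's gap moves by 0.7 kcal/mol, within the 1.1 kcal/mol that eight of ten keep; the methyl member has the lower barrier in electronic energy and in free energy alike: the order holds.

How often such an estimate holds was counted on some computed cases of the class; for further cases it may hold less often.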